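What stands at the reacting atoms, as drawn in `CCC1(C)C[C:9](=[O+:7][O-:2])C1>>CCC1(C)C[C:9]2(C1)[O:7][O:2]2`?

The step drawn here, read from left to right, is a closure of a carbonyl oxide to a dioxirane.

The left side is one molecule, built on a ring of four carbon atoms. C9 is a member of that ring, with a methylene group on either side of it, and across the ring lies a quaternary carbon bearing a methyl and an ethyl group. Outside the ring, C9 carries O7 by a double bond, and O7 carries O2 by a single bond. O7 has a formal positive charge and O2 a formal negative charge.

Which bonds change on the way to the right side? C9-O2 is the new bond. C9-O7 drops to a single bond. No bond is gone from the drawing.

What does the right side hold? It is again one molecule, the dioxirane, and the new bond closes a ring of three atoms. C9 belongs to both rings as a spiro centre. Both formal charges are gone.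

Throughout this class one molecule becomes another; a reaction energy here is the product side's energy less the reactant side's, taken between the reactant and the product, each at its lowest located minimum; geometries, harmonic frequencies and energies are all computed at B3LYP-D3(BJ)/def2-SVP in the gas phase; for the free energies every species is an ideal gas at 1 atm and 298.15 K; the entropy term is minus the temperature times the change of entropy, product side less reactant side, a plus sign for entropy lost. The electronic reaction energy of this step, -21.3 kcal/mol, becomes -19.9 kcal/mol in free energy: the correction amounts to +1.4 kcal/mol. The entropy term, taken alone, is +1.0 kcal/mol: the number of molecules does not change, so translation stays and most of rotation too; the rest of the correction, +0.4 kcal/mol, is zero-point energy and thermal enthalpy. Taking every class together, over 17,607 computed steps in which one molecule becomes another, none larger than 26 non-hydrogen atoms, the corrections have their median at +0.1 kcal/mol; -1.6 kcal/mol to +3.1 kcal/mol holds four in five; where no class is known, the rule by the count of molecules adds nothing to the electronic reaction energy; keep a margin of 3.0 kcal/mol. In this one class 32 steps are counted: median correction +1.1 kcal/mol, four fifths of them between +0.3 kcal/mol and +1.6 kcal/mol; this step's own correction lies inside that range. Knowing the class sharpens the estimate: add 1.1 kcal/mol to the electronic reaction energy of a further step to reach the one in free energy, margin 0.8 kcal/mol (that range's widest reach from the median: at least four in five of the counted corrections are inside that margin); the two margins come from how far the corrections scatter; the error of the level itself is in neither; a class whose margin is over half of its median (0.8 kcal/mol on 1.1 kcal/mol) settles the correction's sign in four cases of five and leaves its size between +0.3 kcal/mol and +1.6 kcal/mol: the sign carries over, the amount does not. This step by the count of molecules: -21.3 kcal/mol unchanged, against -19.9 kcal/mol from the calculation, a gap of 1.4 kcal/mol, inside the count's margin of 3.0 kcal/mol. By the class's rule the estimate is -21.3 kcal/mol plus 1.1 kcal/mol, or -20.2 kcal/mol: a gap of 0.3 kcal/mol to the computed -19.9 kcal/mol, inside that rule's margin of 0.8 kcal/mol; on this step the class's rule is the closer of the two.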